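Each of the two reacting carbons in `C[C:5](=O)[O:2]/[C:4](C)=[N:8]/c1ccccc1F>>C[C:5](=O)[N:8](c1ccccc1F)[C:4](C)=[O:2]` carries a methyl group, C5 and C4 alike, and the nitrogen N8 carries a benzene ring with a fluorine on the ring carbon next to the one bonded to N8.

The step drawn here, read from left to right, is a Mumm rearrangement.

What is the molecule on the left? It is an isoimide. O2 is a single-bonded bridge between two carbons. On one side stands C5, the carbon of an acetyl group, with a carbonyl oxygen of its own. On the other stands C4, double-bonded to N8.

What is the molecule on the right? It is an imide. N8 has three single bonds, to the ring and to two acetyl groups, whose carbons are C4 and C5. O2 is the carbonyl oxygen of C4.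

Which bonds are new and which are gone? N8-C5 forms, and O2-C5 breaks. C5 passes from O2 to N8, with its methyl group and its carbonyl oxygen.

What becomes of the bonds at C4? C4-O2 rises to a double bond, and C4-N8 drops to a single bond.

All energies are electronic energies in the gas phase; the geometries come from B3LYP-D3(BJ)/def2-SVP and stay the same at both levels; by reaction energy is meant the difference between the reactant and the product, each at its lowest located minimum.

At B3LYP-D3(BJ)/def2-SVP this step's reaction energy is -14.5 kcal/mol; at ωB97M-V/def2-TZVP it is -13.3 kcal/mol: a shift of +1.2 kcal/mol.

Within the class, over 147 counted steps, the median shift is +2.3 kcal/mol, with eight of ten between +1.5 kcal/mol and +3.1 kcal/mol; this step is among those counted and lies under that span.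

For a further step in this class, the estimate of the reaction energy at ωB97M-V/def2-TZVP is the value at B3LYP-D3(BJ)/def2-SVP plus 2.3 kcal/mol; the margin is 0.8 kcal/mol (how far the span above reaches from its median); the margin is on the shift between the two levels alone, not on how accurate either level is.

This step by the rule: -14.5 kcal/mol plus 2.3 kcal/mol comes to -12.2 kcal/mol, against -13.3 kcal/mol at ωB97M-V/def2-TZVP, 1.1 kcal/mol away, outside the margin.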